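`C[C:2]1=[C:1](c2ccc(F)cc2)[CH2:7][C:6](=[O:5])[CH2:4]1`

C7-C6 and C4-C6 are the two bonds to be broken in `C[C:2]1=[C:1](c2ccc(F)cc2)[CH2:7][C:6](=[O:5])[CH2:4]1>>C[C:2]([C:1](c1ccc(F)cc1)=[CH2:7])=[CH2:4].[C-:6]#[O+:5]`. As drawn, from left to right, this step is a cheletropic loss of carbon monoxide from a cyclic ketone to a diene. No bond has to be made between atoms that were apart in the reactant: what has to be made are the new multiple bonds among atoms already joined. The reactant is a five-membered carbon ring of C1, C2, C4, C6 and C7. C6 is the carbonyl carbon, double-bonded to O5, and its two ring neighbours are the methylene carbons C7 and C4. The ring's carbon-carbon double bond is C1-C2. C1 carries a fluorophenyl group, with the fluorine opposite the point of attachment, and C2 carries a methyl group. C7 stands between C1 and C6, and C4 stands between C2 and C6, so each methylene carbon is bonded to one alkene carbon and to the carbonyl carbon. C7-C6 and C4-C6 are both single bonds, and once both are gone, C6 departs from the ring with O5 as its only partner. C6-O5 is a double bond in the reactant and is drawn as a triple bond in carbon monoxide, with a formal negative charge on C6 and a formal positive charge on O5. The organic product is an open chain. C7-C1 rises to a double bond, C2-C4 rises to a double bond, and C1-C2 drops to a single bond. C7 and C4 are now methylene ends, each with its two hydrogens, and the fluorophenyl and methyl groups stay on C1 and C2. The geometries come from B3LYP-D3(BJ)/def2-SVP; the barriers, electronic energies in the gas phase, count from the reactant at its lowest located minimum. This step's barrier reads 55.9 kcal/mol at M06-2X/def2-TZVP and 57.9 kcal/mol at ωB97M-V/def2-TZVP, a move by +2.0 kcal/mol. Among the 378 steps of its class computed alike the median move is +2.4 kcal/mol; between +2.0 kcal/mol and +2.7 kcal/mol lie eight of ten: this step lies at the lower edge of that span. Add the class's median to a barrier at M06-2X/def2-TZVP: in eight of ten or more of these steps the sum lay within 0.4 kcal/mol of the barrier at ωB97M-V/def2-TZVP; on a next step of the class allow for as much. On this step itself 55.9 kcal/mol with the median added gives 58.3 kcal/mol, 0.4 kcal/mol from the 57.9 kcal/mol at ωB97M-V/def2-TZVP: within that allowance.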